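`Cc1ccc([C:8]2=[CH:5][CH:2]=[CH:3][C@@:9]2(C)[CH:7]=O)cc1>>Cc1ccc([C@:8]2([CH:7]=O)[CH:5]=[CH:2][CH:3]=[C:9]2C)cc1`

`C[C@@:9]1([CH:7]=O)[CH:3]=[CH:2][CH:5]=[C:8]1C1CCCC1>>C[C:9]1=[CH:3][CH:2]=[CH:5][C@:8]1(C1CCCC1)[CH:7]=O`

Taken from left to right as drawn, the one reaction is a [1,5]-sigmatropic shift of an acyl group around a cyclopentadiene ring and so is the other.

Same in the 4-methylphenyl member and the cyclopentyl member: a five-membered carbon ring running C8, C5, C2, C3, C9 and back to C8, one methyl group on C9, and one formyl group whose carbon is C7.

On the left-hand side of each reaction, C9 is the saturated ring carbon, bearing the methyl group and, through C7-C9, the formyl group. The ring double bonds there are C8-C5 and C2-C3. On the right-hand side, C8 is the saturated ring carbon and bears the formyl group, while C9 is a doubly bonded ring carbon with the methyl group as its one substituent.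

Bond by bond, for both members: C7-C8 forms and C7-C9 is lost. In the ring, C9-C3 and C5-C2 each rise to a double bond, and C8-C5 and C2-C3 each drop to a single bond.

The one changed group is the substituent on C8: a benzene ring with a methyl group opposite its point of attachment in the 4-methylphenyl member, a saturated five-membered ring joined through one of its carbons in the cyclopentyl member. On the left-hand side it stands on C8, an end of the C8-C5 double bond and the ring neighbour of C9. On the right-hand side it stands on the same atom, which now also has the new bond C7-C8.

A reaction energy is, for both members, the difference between the reactant and the product, each at its lowest located minimum, left-hand side subtracted from right-hand side; what is compared throughout is the reaction energy at B3LYP-D3(BJ)/def2-SVP in the gas phase; two reaction energies within 1.0 kcal/mol of each other are too close to call; otherwise the more negative one is named as the lower; structures are not part of the comparison: reactants and products are those of B3LYP-D3(BJ)/def2-SVP, and so are the harmonic frequencies; the zero-point-corrected energy of a molecule is its electronic energy together with what its harmonic vibrations hold at absolute zero.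

The 4-methylphenyl member has a reaction energy of 5.4 kcal/mol in electronic energy, the cyclopentyl member one of -0.9 kcal/mol; the two differ by 6.3 kcal/mol, with the cyclopentyl member the lower.

For the reaction energy in the zero-point-corrected energy the calculation returns 5.1 kcal/mol for the 4-methylphenyl member and -1.0 kcal/mol for the cyclopentyl member: the cyclopentyl member is lower in reaction energy by 6.1 kcal/mol.

Subtracting the 4-methylphenyl member's reaction energy from the cyclopentyl member's gives the energy of a formal exchange: the cyclopentyl member's reaction forwards, the 4-methylphenyl member's backwards.

Between electronic energy and the zero-point-corrected energy the shifts in reaction energy are -0.3 kcal/mol for the 4-methylphenyl member, -0.1 kcal/mol for the cyclopentyl member; that takes the difference from -6.3 kcal/mol to -6.1 kcal/mol: a change of 0.2 kcal/mol.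

In this class, where 126 pairs of 121 reactions are counted, signs aside, the median is 0.2 kcal/mol for a reaction energy's shift and 0.1 kcal/mol for a difference's change, and 0.2 kcal/mol bounds the change in eight pairs out of ten; for the 60 pairs that can be ranked in electronic energy, the ranking in the zero-point-corrected energy is the same in 56, reversed in none and too close to call in 4; that count includes this pair.

For a pair of the class that was not counted, carry the difference in electronic energy over unchanged; eight times out of ten the difference in the zero-point-corrected energy lies within 0.2 kcal/mol of that; of the 60 ranked pairs the ranking survives in 56; single reaction energies are shifted at least twice as much, 0.2 kcal/mol against 0.1 kcal/mol in the median; agreement between the two settings is counted; the accuracy of the harmonic treatment is a separate matter.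

This pair's own difference changes by 0.2 kcal/mol between the two settings, within the rule's 0.2 kcal/mol; the cyclopentyl member stays the lower member, in electronic energy and in the zero-point-corrected energy.

How often such an estimate holds was counted on some computed cases of the class; for further cases it may hold less often.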